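The same two molecules stand at the start of both paths: the diene `o1[cH:1][cH:4][cH:8][cH:6]1` and the dienophile `CC[C:3](C)=[S:2]`. What has to be established at the outset is what actually separates the two routes. Are different bonds made? The drawn reactions answer that, the endo one as `o1[cH:1][cH:4][cH:8][cH:6]1.CC[C:3](C)=[S:2]>>CC[C@@:3]1(C)[C@@H:1]2O[C@@H:6]([CH:8]=[CH:4]2)[S:2]1` and the exo one as `o1[cH:1][cH:4][cH:8][cH:6]1.CC[C:3](C)=[S:2]>>CC[C@@:3]1(C)[C@H:1]2O[C@H:6]([CH:8]=[CH:4]2)[S:2]1`. On each of them C1-C3 forms and C6-S2 forms, two new bonds that join the ends of the diene to the carbon and the sulfur of the dienophile. C3-S2 drops to a single bond. C1-C4 drops to a single bond, C8-C6 drops to a single bond, and C4-C8 rises to a double bond. The ring oxygen stays bonded to C1 and to C6 and ends as a bridge between them. C3 keeps its methyl and ethyl groups and gains C1 as a neighbour.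

The fork, then, lies in the name and in the configuration. On each path the reacting atoms form a ring of six atoms at the transition state, and the names endo and exo go by the ethyl group. The drawn products, endo `CC[C@]1(C)S[C@@H]2C=C[C@H]1O2` and exo `CC[C@]1(C)S[C@H]2C=C[C@@H]1O2`, have the same atoms joined in the same order and differ in configuration.

A sceptic wants three things settled from here. How far have the new bonds come at each transition state? How high is each barrier? And is there any gap between the two paths large enough to name a winner?

The word "far" needs a scale, and by bond order is meant the Wiberg bond order in the IAO basis, at B3LYP-D3(BJ)/def2-SVP. On that scale, the two paths are about the same in the mean share of their change in bond order that the two forming bonds have made, the share of its change in bond order that C1-C3 has made, the share of its change in bond order that C6-S2 has made and the synchronicity, all at the transition state. Where, then, does each saddle point stand along its path? The transition state is central in both paths.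

Heights need a stated convention as well: unless something else is named, an energy here is an electronic energy at ωB97M-V/def2-TZVP on geometries from B3LYP-D3(BJ)/def2-SVP in the gas phase and a barrier is counted from the separated molecules. Both paths start from the same separated molecules, and from that common zero, the barrier in electronic energy above the separated molecules at ωB97M-V/def2-TZVP//B3LYP-D3(BJ)/def2-SVP in the gas phase on the exo path, 13.0 kcal/mol, and that on the endo path, 13.0 kcal/mol, are about the same. What is the gap between the two paths, stated outright? The barrier in electronic energy above the separated molecules at ωB97M-V/def2-TZVP//B3LYP-D3(BJ)/def2-SVP in the gas phase of the endo path and that of the exo path lie 0.0 kcal/mol apart, which counts as about the same. Can one path be singled out on that basis? The endo path and the exo path lie too close to name a winner.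

What of the other end of each path, the two products measured against the starting molecules? The reaction energy in electronic energy between the separate, relaxed molecules of the two sides at ωB97M-V/def2-TZVP//B3LYP-D3(BJ)/def2-SVP in the gas phase on the exo path, -11.6 kcal/mol, and that on the endo path, -11.7 kcal/mol, are about the same.

One check remains: do the two barriers stand apart at the level of the geometries themselves? The barrier in electronic energy above the separated molecules at B3LYP-D3(BJ)/def2-SVP in the gas phase on the exo path, 9.2 kcal/mol, and that on the endo path, 9.3 kcal/mol, are about the same.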